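`C[CH:7]1[O:1][C:4](=O)[CH2:6]1`

Bonds to change, by label: C6-C4, C7-O1, C7-C6 and C4-O1, in the reaction `C[CH:7]1[O:1][C:4](=O)[CH2:6]1>>C[CH:7]=[CH2:6].O=[C:4]=[O:1]`. The bonds that change in this step: a carbon-carbon bond breaks, a carbon-oxygen bond breaks, a carbon-carbon single bond becomes a double bond and a carbon-oxygen single bond becomes a double bond; the members of its class, steps that start from one molecule, drawn from two public data sets and recomputed here, share this pattern. Membership goes by the changing bonds and by which of them share an atom, not by what else the molecule bears; the largest member has 9 non-hydrogen atoms.

The reactant, `C[CH:7]1[O:1][C:4](=O)[CH2:6]1`, is a cyclic ester with a four-membered ring made of O1, C4, C6 and C7. C4 is the carbonyl carbon of the ester group: it carries a doubly bonded oxygen outside the ring and has single bonds to O1 and C6. O1 is the ring oxygen, singly bonded to C4 and C7. C6 is a methylene carbon between C4 and C7, with two hydrogens. C7 bears one hydrogen and a methyl group. Every atom is neutral as drawn. In this step the C6-C4 bond breaks and the C7-O1 bond breaks. These two bonds share no atom, and each of the four ring atoms stands on one of them, so the ring opens into two fragments: C7 with C6, and C4 with O1. Within those fragments, C7-C6 rises to a double bond and C4-O1 rises to a double bond. New in propene, `C[CH:7]=[CH2:6]`, is the double bond between C7, which has the methyl group and one hydrogen, and C6, now a methylene end. New in carbon dioxide, `O=[C:4]=[O:1]`, is a second double bond at C4, the one to O1, which leaves C4 with two doubly bonded oxygens and nothing else.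

In this class one molecule passes through the saddle point; its barriers here are measured from the minimum at the reactant end of the path, at B3LYP-D3(BJ)/def2-SVP, on that level's own geometries and harmonic frequencies, the gas ideal at 1 atm, 298.15 K. Zero-point energy, thermal enthalpy and entropy all change on the way up; the first two changes, and minus the temperature times the third, make the electronic barrier a free energy of activation. This step's barrier goes from 37.1 kcal/mol in electronic energy to 33.7 kcal/mol in free energy: by -3.4 kcal/mol. The entropy term alone comes to -1.1 kcal/mol: a single molecule keeps its translation and nearly all its rotation on the way to the saddle point. -3.5 kcal/mol is the median correction over 90 of the class's steps, and -4.6 kcal/mol to -2.7 kcal/mol holds four in five of them; the step told here lies inside that range. With 3.5 kcal/mol taken off, the electronic barrier met the barrier in free energy within 1.1 kcal/mol in at least four of five counted steps; the same serves for a further step of the class. The rule's answer for this step is 33.6 kcal/mol, the calculated barrier 33.7 kcal/mol; they part by 0.1 kcal/mol: inside the margin.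

How often such an estimate holds was counted on some computed cases of the class; for further cases it may hold less often.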